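A forecaster shown only the structures, the bonds that change, the level, the medium and the question has every atom of the reaction in view, but no energy and no distance from the calculation. The reaction as drawn is `CC(C)=C(c1ccccc1)N(CCCOC(C)C)C(=O)[CH2:4][Cl:7].C[S-:2]>>CC(C)=C(c1ccccc1)N(CCCOC(C)C)C(=O)[CH2:4][S:2]C.[Cl-:7]`. In the substrate, C4 is a methylene carbon joined to Cl7 and to the amide carbonyl carbon. The amide nitrogen also carries an alkenyl group bearing a phenyl ring, and a three-carbon chain ending in an isopropyl ether. S2 bears the negative charge of the methanethiolate. Between the two sides, C4-S2 forms and C4-Cl7 breaks. As drawn, from left to right, this step is a displacement of chloride from a chloroacetamide by a thiolate.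

The forecaster reasoned that S2 would attack C4 from the far side of Cl7. The forecaster argued that the neighbouring amide carbonyl would activate C4. Its low-lying acceptor orbital should mix with the antibonding orbital of the breaking bond, and its dipole should help spread the negative charge. The amide should be a weaker acceptor than a ketone because nitrogen donates into it. The forecaster thought that the alkenyl group would compete for the nitrogen lone pair, which should leave the carbonyl fairly electrophilic. The groups on nitrogen were thought to sit away from C4 and should add little hindrance. The thiolate was thought to be a soft, highly polarisable nucleophile, and chloride should be a decent leaving group. The forecaster inferred a figure for the barrier from these features. It pictured C4-Cl7 stretched at the transition state, and C4-S2 should remain long, beyond its final length.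

OrbMol v2, a neural network potential taught on ωB97M-V/def2-TZVPD results, gave the structures and energies; only one starting conformer was followed. Unless something else is named, an energy here is an electronic energy from OrbMol v2 in the gas phase and a barrier is counted from the complex of the two partners. For this step the calculation has an 8.2 kcal/mol barrier. The blind forecast of 8.0 kcal/mol for the barrier turned out 0.2 kcal/mol too low, which counts as a hit.

The geometry comes next. By bond order is meant the Wiberg bond order from GFN2-xTB, by charge the GFN2-xTB charge, on the potential's geometries. The reference for the bond to sulfur is a C4-S2 distance of 1.81 Å at the product end of the path. The optimised saddle point has a bond order of 0.34 for C4-S2 at the transition state and a C4-S2 distance of 2.57 Å. The forecast of 2.55 Å for C4-S2 turned out 0.02 Å too short, which counts as a hit.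

The bond to chlorine has its reference in a C4-Cl7 distance of 1.80 Å at the reactant end of the path. The saddle point pairs a bond order of 0.53 for C4-Cl7 at the transition state with a C4-Cl7 distance of 2.14 Å. The forecast of 2.18 Å for C4-Cl7 turned out 0.04 Å too long, which counts as a hit.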